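One bond has to be made and two have to be broken in `O=[C:5]([CH:8]=[N+:1]=[N-:2])[CH2:3]Cc1cc(F)cc(F)c1>>[N:2]#[N:1].O=[C:5]=[CH:8][CH2:3]Cc1cc(F)cc(F)c1`: C3-C8 forms, C3-C5 breaks, C8-N1 breaks.

As drawn, from left to right, this step is a Wolff rearrangement.

What is the starting molecule? It is a diazo ketone, `[N-:2]=[N+:1]=[CH:8][C:5](=O)[CH2:3]Cc1cc(F)cc(F)c1`. C5 is the carbonyl carbon, and it carries the oxygen, C3 and C8. C8 is the diazo carbon: it carries one hydrogen, stands next to C5 and is double-bonded to N1. N1 bears the formal positive charge, and N2, at the end of the chain, bears the formal negative charge.

What sits on the far side of the carbonyl carbon? C3 is a methylene carbon with two hydrogens. Its other neighbour is a second methylene group, and that group joins a benzene ring with a fluorine atom on each of the two positions meta to the chain. The drawn structures list no change of bond in this part of the molecule, and none of its atoms carries a label.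

What becomes of the two nitrogens? C8-N1 breaks, and N1 and N2 leave as a separate molecule, `[N:2]#[N:1]`. N1-N2 rises to a triple bond, and both formal charges are gone.

What is new in the carbon product? It is a ketene, `O=[C:5]=[CH:8][CH2:3]Cc1cc(F)cc(F)c1`. The new C3-C8 bond hangs the chain on C8, and C5-C8 rises to a double bond. C5 now bears the oxygen and C8, with a double bond to each, and C8 bears its hydrogen, C3 and C5.

B3LYP-D3(BJ)/def2-SVP, gas phase, for energies, geometries and harmonic frequencies alike; in this class one molecule passes through the saddle point, and both barriers count from the reactant at its lowest located minimum.

The energy that vibrations keep at absolute zero, the zero-point energy, differs between starting point and saddle point: that difference is added.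

This reaction's barrier: 43.6 kcal/mol in electronic energy, 39.9 kcal/mol with zero-point energy; the correction is -3.7 kcal/mol.

Four in five of 104 counted reactions of the class show a correction from -3.9 kcal/mol to -3.3 kcal/mol, median -3.6 kcal/mol.

For a further reaction of the class: its electronic barrier less 3.6 kcal/mol, margin 0.3 kcal/mol: enough in at least four of five counted reactions.

For this reaction the median correction gives 40.0 kcal/mol, the computed barrier 39.9 kcal/mol: a gap of 0.1 kcal/mol, inside the margin. This step's electronic barrier is better taken from ωB97M-V/def2-TZVP, which on the same geometries gives 33.2 kcal/mol.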